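We begin with the two molecules on the board, the dipole `C=C/[CH:5]=[N+:2](/C)[O-:8]` and the alkene `C[C:3](C)=[CH:9]CC#N`. Let us read off what sits on the reacting atoms. C5 carries a hydrogen and a vinyl group and is double-bonded to N2. N2 carries a methyl group and O8. On the alkene, C3 bears two methyl groups, and C9 bears a hydrogen and the cyanomethyl group.

Now we draw the whole step: `C=C/[CH:5]=[N+:2](/C)[O-:8].C[C:3](C)=[CH:9]CC#N>>C=C[C@H:5]1[N:2](C)[O:8][C:3](C)(C)[C@H:9]1CC#N`. C5-C9 is one new bond and O8-C3 is the other. C5-N2 drops to a single bond, and C9-C3 drops to a single bond. At the transition state the reacting atoms C5, N2, O8, C3 and C9 make a ring of five atoms.

The dipole stays the same in all four members, and the one thing we change is the group on C9. Beside the cyanomethyl alkene we write `C[C:3](C)=[CH:9]C(F)F`, `C[C:3](C)=[CH:9][N+](=O)[O-]` and `C[C:3](C)=[CH:9]OC(F)(F)F`. We can sort these by the atom attached to C9. In the cyanomethyl and difluoromethyl members it is a saturated carbon. That carbon holds the cyano group in one member and two fluorines in the other. In the nitro member a nitrogen sits directly on C9. In the trifluoromethoxy member an oxygen sits there, and that oxygen carries the trifluoromethyl group.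

What would we guess from these drawings alone? The forecaster reasoned that the barrier would depend on how strongly the group polarizes the alkene. The forecaster expected that the nitro member would have the lowest barrier, since direct conjugation should pull the alkene orbitals down sharply. The trifluoromethoxy member should come second, with an oxygen lone pair that would still donate into the double bond. The difluoromethyl member should come third, as an inductive acceptor without conjugation. The cyanomethyl member would have the highest barrier, since its saturated carbon should insulate the cyano group from the double bond.

Before we write any energy on the board, we fix the convention: the level is ωB97M-V/def2-TZVP//B3LYP-D3(BJ)/def2-SVP in the gas phase, the energies are given in electronic energy and a barrier is counted from the separated molecules, unless something else is named. The members are compared by their exo transition states, and the endo ones are left out. Now for the barriers themselves. The blind forecast that the barriers would rise in the order the nitro member, the trifluoromethoxy member, the difluoromethyl member and the cyanomethyl member does not hold: in rising order of the barrier in electronic energy above the separated molecules at ωB97M-V/def2-TZVP//B3LYP-D3(BJ)/def2-SVP in the gas phase: the nitro member, 9.6 kcal/mol; the difluoromethyl member, 13.5 kcal/mol, and the cyanomethyl member, 14.1 kcal/mol, about the same; the trifluoromethoxy member, 18.2 kcal/mol. Across the four members we have a range of 8.6 kcal/mol between the lowest and the highest value of the barrier in electronic energy above the separated molecules at ωB97M-V/def2-TZVP//B3LYP-D3(BJ)/def2-SVP in the gas phase in the series.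

What does closing the ring give overall? For the nitro member we have a reaction energy for the nitro member of -31.0 kcal/mol in electronic energy between the separate, relaxed molecules of the two sides at ωB97M-V/def2-TZVP//B3LYP-D3(BJ)/def2-SVP in the gas phase. The calculation assigns a reaction energy for the cyanomethyl member of -30.2 kcal/mol in electronic energy between the separate, relaxed molecules of the two sides at ωB97M-V/def2-TZVP//B3LYP-D3(BJ)/def2-SVP in the gas phase. Next on the board goes a reaction energy for the difluoromethyl member of -31.9 kcal/mol in electronic energy between the separate, relaxed molecules of the two sides at ωB97M-V/def2-TZVP//B3LYP-D3(BJ)/def2-SVP in the gas phase. We complete the column with a reaction energy for the trifluoromethoxy member of -32.5 kcal/mol in electronic energy between the separate, relaxed molecules of the two sides at ωB97M-V/def2-TZVP//B3LYP-D3(BJ)/def2-SVP in the gas phase.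

Let us move to the saddle points, and one convention comes first: charges are IAO charges and bond orders are Wiberg bond orders in the IAO basis, at B3LYP-D3(BJ)/def2-SVP. We take one bond at a time, starting with the new bond to oxygen. In rising order of the length of O8-C3 at the transition state: the nitro member, 1.86 Å; the cyanomethyl member, 2.03 Å, and the trifluoromethoxy member, 2.03 Å, and the difluoromethyl member, 2.04 Å, about the same. Then we look at the new bond to carbon. The optimised structures have C5-C9 at 2.25 Å at the transition state of the nitro member and C5-C9 at 2.22 Å at the transition state of the cyanomethyl member. Beside these we write C5-C9 at 2.22 Å at the transition state of the difluoromethyl member and C5-C9 at 2.21 Å at the transition state of the trifluoromethoxy member.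

How do the two new bonds compare within each member? At the transition state of the nitro member, O8-C3 is further along than C5-C9. In the computed structures, at the transition state of the cyanomethyl member, O8-C3 and C5-C9 are about equally far along, and at the transition state of the difluoromethyl member, O8-C3 and C5-C9 are about equally far along. The remaining member gives the same kind of entry: at the transition state of the trifluoromethoxy member, O8-C3 and C5-C9 are about equally far along.

Where along the path does each saddle point lie? The transition state of the difluoromethyl member is early, and the transition state of the cyanomethyl member is central. For the last two, the transition state of the nitro member is central, and the transition state of the trifluoromethoxy member is central.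

Charges are the last column, one atom at a time. We start at the atom that bears the varied group: in rising order of the charge on C9 at the transition state: the difluoromethyl member, -0.24 e; the cyanomethyl member, -0.19 e, and the nitro member, -0.18 e, about the same; the trifluoromethoxy member, -0.04 e. Its bonding neighbour from the dipole comes next: in rising order of the charge on C5 at the transition state: the cyanomethyl member, -0.04 e, and the difluoromethyl member, -0.03 e, and the trifluoromethoxy member, -0.03 e, about the same; the nitro member, 0.00 e. Then we turn to the oxygen end of the dipole: in rising order of the charge on O8 at the transition state: the cyanomethyl member, -0.43 e, and the difluoromethyl member, -0.43 e, and the trifluoromethoxy member, -0.43 e, about the same; the nitro member, -0.40 e. We finish on the carbon with the two methyl groups: in rising order of the charge on C3 at the transition state: the trifluoromethoxy member, 0.10 e, and the cyanomethyl member, 0.11 e, and the difluoromethyl member, 0.12 e, about the same; the nitro member, 0.15 e.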